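`[Pd+:3]([c:1]1ccc2nc(S(C)(=O)=O)c(NCCCC)nc2c1)(<-[P:4](c1ccccc1-c1ccccc1)(C(C)(C)C)C(C)(C)C)<-[OH:5][B-:6](O)(O)[c:2]1cccs1`

Next to the metal, Pd3 holds the aryl carbon C1 of a quinoxaline ring system, the phosphorus P4 and the hydroxyl oxygen O5, and this oxygen also carries boron B6. The step is drawn here: `[Pd+:3]([c:1]1ccc2nc(S(C)(=O)=O)c(NCCCC)nc2c1)(<-[P:4](c1ccccc1-c1ccccc1)(C(C)(C)C)C(C)(C)C)<-[OH:5][B-:6](O)(O)[c:2]1cccs1>>[Pd:3]([c:1]1ccc2nc(S(C)(=O)=O)c(NCCCC)nc2c1)(<-[P:4](c1ccccc1-c1ccccc1)(C(C)(C)C)C(C)(C)C)([c:2]1cccs1)<-[OH:5][B:6](O)O`

The step is the transmetalation of an aryl boronate to palladium. This is one step of the cycle, from a complex taken as formed. P4 belongs to biphenylyl di-tert-butylphosphine. The quinoxaline bears a methylsulfonyl group and a butylamino group on adjacent carbons of its nitrogen ring, and it stays on Pd3 from start to end. On B6 sit O5, further hydroxyl groups and a thiophene ring, attached through C2, the carbon beside sulfur. That thienyl group is the one that moves. Pd3-C2 forms and C2-B6 breaks. The drawing gives palladium a positive charge and boron a negative one at the start, and neither charge at the end, where O5 remains on Pd3 and B6 belongs to a neutral boric acid.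

The drawing leaves the geometry open. Which groups face each other across the metal as the thienyl group arrives? At the top of the barrier C2 stands opposite P4, and O5 opposite C1. How far along is the transfer at the saddle, on each bond that changes? In the starting form Pd3-C2 is 2.29 Å, at the top of the barrier 2.11 Å, in the final form 2.02 Å. C2-B6 goes from 1.66 Å in the starting form to 2.00 Å at the top of the barrier. Does O5 keep its hold on the metal and on boron? In the starting form Pd3-O5 is 2.13 Å, at the top of the barrier 2.17 Å. B6-O5 goes from 1.52 Å in the starting form to 1.47 Å at the top of the barrier and to 1.39 Å in the final form. Does the aryl group on Pd3 take part? Pd3-C1 is 1.98 Å at all three points. How does the angle between the aryl and thienyl carbons develop? The angle C1-Pd3-C2 is 101° in the starting form, 88° at the top of the barrier and 84° in the final form.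

What does the passage cost in energy? Read each energy as a gas-phase electronic energy and each barrier as the height above the first minimum. The level is a learned one: OrbMol v2, a neural network potential that copies ωB97M-V/def2-TZVPD; only one starting conformer was followed. The path crosses a saddle point 6.4 kcal/mol above the start. The step ends 5.2 kcal/mol below where it began. That saddle amounts to 11.6 kcal/mol for the reverse step.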